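`c1ccc([N+:9](=[CH2:1])[O-:6])cc1.C[CH:4]=[CH2:2]>>C[C@@H:4]1[CH2:1][N:9](c2ccccc2)[O:6][CH2:2]1`

`CC[N+:9](=[CH2:1])[O-:6].C[CH:4]=[CH2:2]>>CC[N:9]1[CH2:1][C@@H:4](C)[CH2:2][O:6]1`

The two reactions drawn here belong to one class: read from left to right, each is a 1,3-dipolar cycloaddition of a nitrone to an alkene.

The one change between the two drawings is the group on N9: the phenyl member has a phenyl ring there, the ethyl member an ethyl group. In both members the nitrone is the three-atom unit C1, N9 and O6, with a methylene end at C1 double-bonded to N9 and with O6 singly bonded to N9. N9 carries a formal plus charge and O6 a formal minus charge; the product carries neither. The partner is propene, whose double bond runs between C4, which bears the methyl group, and the terminal carbon C2. Two bonds form: C1-C4 and O6-C2. C1-N9 drops to a single bond, and C4-C2 drops to a single bond. N9 takes on no new bond, yet it is part of the reacting unit: the changed group stands directly on it, and N9 is bonded to C1 and O6, the two nitrone atoms that take the new bonds. The products are saturated five-membered rings, isoxazolidines, running N9, O6, C2, C4 and C1, with the methyl group on C4. The phenyl member's product keeps the phenyl ring on N9, the ethyl member's the ethyl group.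

Gaps of 1.0 kcal/mol or less are left uncalled; both media use one set of geometries, optimised in the gas phase; every barrier below is an electronic energy at B3LYP-D3(BJ)/def2-SVP; both members' barriers are counted from the separated molecules. For the phenyl member the barrier in the gas phase is 5.4 kcal/mol, for the ethyl member it is 9.7 kcal/mol; the phenyl member's is the lower by 4.3 kcal/mol. In a conductor-like polarizable continuum model of toluene the barrier is 6.6 kcal/mol for the phenyl member and 11.1 kcal/mol for the ethyl member: the two lie 4.5 kcal/mol apart, and the phenyl member has the lower barrier. Going from the gas phase to the conductor-like model of toluene, the barrier of the phenyl member moves by +1.2 kcal/mol, that of the ethyl member by +1.4 kcal/mol; with its sign, as the ethyl member's barrier less the phenyl member's, the gap reads +4.3 kcal/mol and then +4.5 kcal/mol: a move of 0.2 kcal/mol. With 348 pairs of 443 reactions of this class counted, by size, the median move is 1.7 kcal/mol for a barrier and 0.3 kcal/mol for a gap, and eight gaps of ten move by 0.5 kcal/mol or less; where the gap is called in the gas phase, in 252 pairs, the order holds in the conductor-like model of toluene in 236, turns in none and is too close to call in 16; this pair is one of those counted. Should a further pair of this class come up, the gap in the gas phase carries over to the conductor-like model of toluene as it is, within 0.5 kcal/mol in eight cases of ten; a barrier by itself moves by 1.7 kcal/mol in the median, at least twice as far as a gap (0.3 kcal/mol); these numbers leave aside how near the continuum model comes to the truth. Here the gap moves by 0.2 kcal/mol, which is within the allowance of 0.5 kcal/mol; and the order stands: the lower barrier is the phenyl member's in the gas phase and in the conductor-like model of toluene.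

How often such an estimate holds was counted on some computed cases of the class; for further cases it may hold less often.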